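What can be trusted before any energy appears? Only the drawing: `C/[N+:4]([O-:8])=[CH:2]/C1CC1.C/[CH:6]=[CH:5]\C=O>>C[N:4]1[O:8][C@@H:6](C)[C@@H:5](C=O)[C@H:2]1C1CC1`. In it, C2 carries the cyclopropyl ring and stands next to N4, which carries a methyl group and O8. On the alkene, C5 carries the formyl group and C6 a methyl group. What must change? C2-C5 and O8-C6 are the two bonds that form. C2-N4 drops to a single bond, and C5-C6 drops to a single bond. The ring of the product holds five atoms: N4, O8, C6, C5 and C2.

The step drawn here, read from left to right, is a 1,3-dipolar cycloaddition of a nitrone to an alkene.

The saddle point, exo and with the formyl group s-trans to the C5-C6 double bond, and the minima on both sides were optimised at B3LYP-D3(BJ)/def2-SVP, and every other level here is a single point on those geometries. Two questions stay open: what is the barrier, and how far does its number differ from level to level? Unless the sentence names something else, read every energy as electronic energy at B3LYP-D3(BJ)/def2-SVP in the gas phase and every barrier as measured from the separated molecules. On that footing the step has a barrier that comes to 4.5 kcal/mol in electronic energy above the separated molecules at B3LYP-D3(BJ)/def2-SVP in the gas phase. Beside it stands a reaction energy that comes to -24.8 kcal/mol in electronic energy between the separate, relaxed molecules of the two sides at B3LYP-D3(BJ)/def2-SVP in the gas phase.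

What share of that barrier belongs to the dispersion term? At B3LYP-D3(BJ)/def2-SVP, in electronic energy, the D3(BJ) dispersion term lowers the barrier, counted from the separated molecules, by 10.3 kcal/mol. With the term left out, the calculation returns a barrier that comes to 14.8 kcal/mol in electronic energy above the separated molecules at B3LYP/def2-SVP//B3LYP-D3(BJ)/def2-SVP in the gas phase. For the two sides, the same single point has a reaction energy that comes to -16.2 kcal/mol in electronic energy between the separate, relaxed molecules of the two sides at B3LYP/def2-SVP//B3LYP-D3(BJ)/def2-SVP in the gas phase.

Next come three levels with one functional and three basis sets. What belongs to the first of them? The step has a barrier that comes to 3.7 kcal/mol in electronic energy above the separated molecules at M06-2X/6-31G(d)//B3LYP-D3(BJ)/def2-SVP in the gas phase. The two sides stand at a reaction energy that comes to -36.3 kcal/mol in electronic energy between the separate, relaxed molecules of the two sides at M06-2X/6-31G(d)//B3LYP-D3(BJ)/def2-SVP in the gas phase. How does that compare with the geometry's own level? In electronic energy in the gas phase, the change from B3LYP-D3(BJ)/def2-SVP to M06-2X/6-31G(d)//B3LYP-D3(BJ)/def2-SVP moves the barrier, counted from the separated molecules, by 0.8 kcal/mol: the two values count as about the same.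

And the second basis set? Here the calculation yields a barrier that comes to 5.8 kcal/mol in electronic energy above the separated molecules at M06-2X/6-311+G(d,p)//B3LYP-D3(BJ)/def2-SVP in the gas phase. With it comes a reaction energy that comes to -32.2 kcal/mol in electronic energy between the separate, relaxed molecules of the two sides at M06-2X/6-311+G(d,p)//B3LYP-D3(BJ)/def2-SVP in the gas phase. Set against the geometry's own level, the answer is plain: in electronic energy in the gas phase, the change from B3LYP-D3(BJ)/def2-SVP to M06-2X/6-311+G(d,p)//B3LYP-D3(BJ)/def2-SVP raises the barrier, counted from the separated molecules, by 1.3 kcal/mol.

What of the third? This single point has a barrier that comes to 8.0 kcal/mol in electronic energy above the separated molecules at M06-2X/def2-TZVP//B3LYP-D3(BJ)/def2-SVP in the gas phase. Its counterpart for the two sides is a reaction energy that comes to -29.7 kcal/mol in electronic energy between the separate, relaxed molecules of the two sides at M06-2X/def2-TZVP//B3LYP-D3(BJ)/def2-SVP in the gas phase. In electronic energy in the gas phase, the change from B3LYP-D3(BJ)/def2-SVP to M06-2X/def2-TZVP//B3LYP-D3(BJ)/def2-SVP raises the barrier, counted from the separated molecules, by 3.5 kcal/mol.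

One further functional remains to be checked. The saddle point then stands at a barrier that comes to 10.1 kcal/mol in electronic energy above the separated molecules at ωB97X-D/def2-TZVP//B3LYP-D3(BJ)/def2-SVP in the gas phase. The two sides have a reaction energy that comes to -27.3 kcal/mol in electronic energy between the separate, relaxed molecules of the two sides at ωB97X-D/def2-TZVP//B3LYP-D3(BJ)/def2-SVP in the gas phase. In electronic energy in the gas phase, the change from B3LYP-D3(BJ)/def2-SVP to ωB97X-D/def2-TZVP//B3LYP-D3(BJ)/def2-SVP raises the barrier, counted from the separated molecules, by 5.6 kcal/mol.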